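`C[C:6]1=[C:3]=[C:8]=[N:7][N:5]1C`

One bond has to be given up in this step: N5-C6 breaks, and no bond is made in its place. In the reactant `C[C:6]1=[C:3]=[C:8]=[N:7][N:5]1C`, the atoms C6, C3, C8, N7 and N5 are joined into a ring; C6 and N5 each carry a methyl group, and C3 stands between two drawn double bonds. With the link between N5 and C6 gone, the product `C[C:6]#[C:3][C-:8]=[N+:7]=[N:5]C` is an open chain. The drawing of that chain tells what happens to the other bonds. C6-C3 rises to a triple bond, so that the methyl-bearing C6 becomes one end of an alkyne. C8-C3 drops to a single bond. N5-N7 rises to a double bond. As drawn, C8 takes a negative formal charge and N7 a positive one, while N5 keeps its methyl group at the end of the chain. At the saddle point the reacting atoms form a ring of five atoms.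

The saddle point and the minima on both sides of it were optimised at B3LYP-D3(BJ)/def2-SVP in the gas phase; every other level enters as a single point on those geometries. Two questions are open. How high is the barrier to opening the ring? And how does the number differ when another level evaluates these structures? As a convention, what follows is electronic energy at B3LYP-D3(BJ)/def2-SVP in the gas phase wherever nothing else is named, with each barrier counted from the minimum at the reactant end of the path.

The dispersion term comes up at the start of the series: at B3LYP-D3(BJ)/def2-SVP, in electronic energy, the D3(BJ) dispersion term moves the barrier, counted from the minimum at the reactant end of the path, by 0.4 kcal/mol, which counts as about the same. Next comes a change of level with a change of basis set: going from B3LYP-D3(BJ)/def2-SVP to M06-2X/def2-TZVP//B3LYP-D3(BJ)/def2-SVP, in electronic energy in the gas phase, raises the barrier, counted from the minimum at the reactant end of the path, by 6.1 kcal/mol. For the remaining level, going from B3LYP-D3(BJ)/def2-SVP to ωB97M-V/def2-TZVP//B3LYP-D3(BJ)/def2-SVP, in electronic energy in the gas phase, raises the barrier, counted from the minimum at the reactant end of the path, by 4.9 kcal/mol.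

The barriers themselves are taken in that order of levels. The ring opening has a barrier of 29.8 kcal/mol in electronic energy above the minimum at the reactant end of the path at B3LYP-D3(BJ)/def2-SVP in the gas phase. Next the calculation finds a barrier of 29.4 kcal/mol in electronic energy above the minimum at the reactant end of the path at B3LYP/def2-SVP//B3LYP-D3(BJ)/def2-SVP in the gas phase. The single point that comes next yields a barrier of 36.0 kcal/mol in electronic energy above the minimum at the reactant end of the path at M06-2X/def2-TZVP//B3LYP-D3(BJ)/def2-SVP in the gas phase. The series closes with a barrier of 34.7 kcal/mol in electronic energy above the minimum at the reactant end of the path at ωB97M-V/def2-TZVP//B3LYP-D3(BJ)/def2-SVP in the gas phase.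

What is the energy of the open chain relative to the ring? At the geometry's own level the step has a -35.6 kcal/mol reaction energy in electronic energy between the minima at the two ends of the path at B3LYP-D3(BJ)/def2-SVP in the gas phase. The next single point gives a -38.3 kcal/mol reaction energy in electronic energy between the minima at the two ends of the path at B3LYP/def2-SVP//B3LYP-D3(BJ)/def2-SVP in the gas phase. Then comes a -31.8 kcal/mol reaction energy in electronic energy between the minima at the two ends of the path at M06-2X/def2-TZVP//B3LYP-D3(BJ)/def2-SVP in the gas phase. The remaining single point has a -24.6 kcal/mol reaction energy in electronic energy between the minima at the two ends of the path at ωB97M-V/def2-TZVP//B3LYP-D3(BJ)/def2-SVP in the gas phase.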